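Note to self, start with the drawing: in `O=[C:3]=[CH:9]Cl.FC(F)[CH:7]=[O:1]>>O=[C:3]1[C@H:9](Cl)[C@@H:7](C(F)F)[O:1]1` a chlorine sits on C9 and a difluoromethyl group sits on C7. As drawn, from left to right, this step is a [2+2] cycloaddition of a ketene with a carbonyl compound to a beta-lactone. On the left, the ketene `O=[C:3]=[CH:9]Cl` has C3 doubly bonded to C9 and also to its own oxygen, with no hydrogen on C3. The aldehyde `[O:1]=[CH:7]C(F)F` has C7 doubly bonded to O1. On the right stands one molecule, the beta-lactone `O=[C:3]1[O:1][C@H:7](C(F)F)[C@H:9]1Cl`, with a four-membered ring. That ring runs C3, C9, C7, O1. Two bonds are new: C9-C7 forms between the two carbons, and C3-O1 forms between the ketene carbon and the aldehyde oxygen. No bond is gone entirely, as drawn. C9-C3 drops to a single bond, and C7-O1 drops to a single bond. C9 and C7 are drawn as stereocentres in the product, each with one hydrogen. Electronic energies in the gas phase are used throughout; both levels are run on one set of geometries, from B3LYP-D3(BJ)/def2-SVP; each reaction energy is taken between the separate, relaxed molecules of the two sides. From B3LYP-D3(BJ)/def2-SVP to B3LYP-D3(BJ)/def2-TZVP this step's reaction energy goes from -41.8 kcal/mol to -34.9 kcal/mol; that is a shift of +6.9 kcal/mol. Over 383 counted steps of this class, the median shift is +6.3 kcal/mol, with eight of ten between +5.4 kcal/mol and +7.4 kcal/mol; this step, one of those counted, lies inside that span. Given a further step of the class, add 6.3 kcal/mol to the value at B3LYP-D3(BJ)/def2-SVP, and the result estimates its reaction energy at B3LYP-D3(BJ)/def2-TZVP, usually to within 1.1 kcal/mol (how far the span above reaches from its median); what the margin covers is the shift's spread among the counted steps, not the error of either level. Worked on this step, -41.8 kcal/mol plus 6.3 kcal/mol makes -35.5 kcal/mol; the calculation at B3LYP-D3(BJ)/def2-TZVP has -34.9 kcal/mol; the difference, 0.6 kcal/mol, is inside the margin.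

How often such an estimate holds was counted on some computed cases of the class; for further cases it may hold less often.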